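Question: for the step `Clc1cc[n:1]cc1.N#C[CH2:8][Br:2]>>N#C[CH2:8][n+:1]1ccc(Cl)cc1.[Br-:2]`, how high is the barrier, where does the transition state lie, and how do the two changing bonds behave along the path?

Answer: `Clc1cc[n:1]cc1` is a six-membered ring with N1 in the ring and a chlorine on the ring carbon para to N1. `N#C[CH2:8][Br:2]` has a methylene carbon, C8, that bears both Br2 and a cyano group. Two bonds change: N1-C8 forms and C8-Br2 breaks. On the right of the arrow stand a ring nitrogen with a formal positive charge, now bonded to C8, and a bromide anion. The step drawn here, read from left to right, is a Menshutkin-type alkylation of an azine or azole at nitrogen by an alkyl halide.

From these structures the forecaster reasoned that the chlorine would lower the nucleophilicity of N1 somewhat and raise the barrier a little. It reasoned that the cyano group would make C8 more electrophilic. The forecaster reasoned that bromide should be a good leaving group and that the polar medium should stabilise the partly charge-separated transition state. It judged that the barrier should be moderate and should reflect the cyano group set against the chlorine. The forecaster pictured a single backside substitution with both bonds changing in one transition state and no intermediate. With a moderately exothermic reaction, the transition state was expected to sit near the middle of the path. The forecaster expected C8-Br2 to stretch noticeably while N1-C8 would still be rather long, because a neutral amine should be producing separated charges. It therefore expected C8-Br2 to change a little earlier than N1-C8.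

Here the level is B3LYP-D3(BJ)/ma-def2-SVP (with p functions on hydrogen) in a conductor-like polarizable continuum model of acetonitrile, energies are told in electronic energy and a barrier is measured from the complex of the two partners, save where something else is named; the geometries were optimised in that medium too. Bond orders are Wiberg bond orders in the IAO basis and charges are IAO charges.

For the atoms N1, C8 and Br2, at 3% of the stretch of the path in which the bonds change, the electronic energy at B3LYP-D3(BJ)/ma-def2-SVP (with p functions on hydrogen) in a conductor-like polarizable continuum model of acetonitrile is 4.2 kcal/mol above the complex of the two partners, with N1-C8 at 2.52 Å (bond order 0.06), C8-Br2 at 2.07 Å (0.88).

Where does the transition state lie? The transition state is reached at 46% of the stretch of the path in which the bonds change. The blind forecast that the transition state would be central holds: early or late is judged here by the bond orders: on average the two forming and breaking bonds have come 43% of their way at the transition state (early under 40%, late over 60%), which makes it central; the place on the way, in per cent of the stretch, is a second measure. As for the shape of the profile, the blind forecast that the path would run in one stage holds: the path runs in one stage.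

How high is that saddle point? The calculation gives a 21.1 kcal/mol barrier at ωB97M-V/def2-TZVP//B3LYP-D3(BJ)/ma-def2-SVP (with p functions on hydrogen) in a conductor-like polarizable continuum model of acetonitrile, in electronic energy, above the complex of the two partners. The path's own profile has a 14.0 kcal/mol barrier at B3LYP-D3(BJ)/ma-def2-SVP (with p functions on hydrogen) in a conductor-like polarizable continuum model of acetonitrile, in electronic energy, above the complex of the two partners. The blind forecast of 17.0 kcal/mol for the barrier in electronic energy above the complex of the two partners at B3LYP-D3(BJ)/ma-def2-SVP (with p functions on hydrogen) in a conductor-like polarizable continuum model of acetonitrile was 3.0 kcal/mol too high.

Along the stretch, C8-Br2 reaches half of its change at 45% of the stretch of the path in which the bonds change, and N1-C8 reaches half of its change at 58% of that stretch. On the sequence of the two bonds, the blind forecast that C8-Br2 would change before N1-C8 along the path has the numbers leaning in its favour: they put C8-Br2 ahead, though not by enough on every measure for a firm call.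

Turning back to N1, C8 and Br2, at 73% of the stretch of the path in which the bonds change, the electronic energy at B3LYP-D3(BJ)/ma-def2-SVP (with p functions on hydrogen) in a conductor-like polarizable continuum model of acetonitrile is 6.8 kcal/mol above the complex of the two partners, with N1-C8 at 1.85 Å (bond order 0.66), C8-Br2 at 2.72 Å (0.17).

The point at 73% of that stretch is not the path's end: its energy stands 25.4 kcal/mol above the minimum at the product end of the path. The step has a reaction energy of -18.6 kcal/mol at B3LYP-D3(BJ)/ma-def2-SVP (with p functions on hydrogen) in a conductor-like polarizable continuum model of acetonitrile, in electronic energy, between the minima at the two ends of the path.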